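Which bonds are made and broken in `C/[N:6]=[CH:2]/[CH-:9][N+:1]#[C:3]c1ccccc1Cl>>C[n:6]1[cH:2][cH:9][n:1][c:3]1-c1ccccc1Cl`, beginning with C3-N6?

The step drawn here, read from left to right, is a ring closure of a C-imidoyl nitrile ylide to an imidazole.

C3-N6 forms as the new bond, and it joins the two ends of the open chain on the left. No pair of atoms comes apart entirely on the way to the right-hand side. C2-N6 drops to a single bond. C9-C2 rises to a double bond in the usual drawing of the ring. C3-N1 is a triple bond on the left and a double bond in that same drawing.

At the reacting atoms of the ylide, N6 carries a methyl group and C3 carries an aryl group, a phenyl ring with a chlorine on the carbon next to the point of attachment. C2 and C9 each bear one hydrogen. C9 has the formal negative charge, and N1, bound to C9, has the formal positive charge. The molecule on the right is a neutral imidazole with a five-membered ring, and it has no formal charges. In that ring, N6 is the nitrogen with the methyl group, and N1 is the nitrogen with no substituent.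

One set of geometries, optimised at B3LYP-D3(BJ)/def2-SVP, serves both levels; the energies are electronic, in the gas phase; each reaction energy is taken between the reactant and the product, each at its lowest located minimum. This step's reaction energy reads -57.7 kcal/mol at B3LYP-D3(BJ)/def2-SVP and -66.6 kcal/mol at ωB97M-V/def2-TZVP, a shift of -8.9 kcal/mol. For this class (77 counted steps), the same change of level shifts the reaction energy by -7.2 kcal/mol in the median, by -8.3 kcal/mol to -6.1 kcal/mol in eight of ten; this step, one of those counted, lies under that span. With a further step of this class in hand, the estimate of the reaction energy at ωB97M-V/def2-TZVP is the value at B3LYP-D3(BJ)/def2-SVP less 7.2 kcal/mol, allowing 1.1 kcal/mol, as far as that span reaches from the median; the margin tells how well the one level can stand in for the other in this class, not how accurate either is. For this step the rule yields -57.7 kcal/mol less 7.2 kcal/mol, that is -64.9 kcal/mol, against -66.6 kcal/mol at ωB97M-V/def2-TZVP, 1.7 kcal/mol away, outside the margin; without the median shift the two values lie 8.9 kcal/mol apart.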